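`C[C-:7]([CH:4]=[CH2:5])[N+:8](C)=[CH2:3]`

The carbon C7 of the reactant bears a methyl group, a vinyl group made up of C4 and C5, and a formal negative charge; its neighbour N8 bears a methyl group, a formal positive charge and a double bond to the methylene end C3: `C[C-:7]([CH:4]=[CH2:5])[N+:8](C)=[CH2:3]>>C[C:7]1=[CH:4][CH2:5][CH2:3][N:8]1C`. The step drawn here, read from left to right, is a 1,5-electrocyclisation of a C-vinyl azomethine ylide. The reactant is an open chain in which the five atoms C3, N8, C7, C4 and C5 stand in a row, and each of the two terminal carbons carries two hydrogens. The product is a neutral five-membered ring of one nitrogen and four carbons, with one carbon-carbon double bond in the ring. The one new bond is C3-C5, between the chain's two ends. No bond is gone as drawn. N8-C3 drops to a single bond, C4-C5 drops to a single bond, and C7-C4 rises to a double bond. The formal charges on C7 and N8 are absent from the product. All energies are electronic energies in the gas phase; one set of geometries, optimised at B3LYP-D3(BJ)/def2-SVP, serves both levels; reaction energies are differences between the reactant and the product, each at its lowest located minimum. The reaction energy of this step is -38.2 kcal/mol at B3LYP-D3(BJ)/def2-SVP, -35.5 kcal/mol at B3LYP-D3(BJ)/def2-TZVP: the reaction energy shifts by +2.7 kcal/mol. Over 124 counted steps of this class, the shift has its median at +2.9 kcal/mol; +2.3 kcal/mol to +3.9 kcal/mol holds eight of ten; among those counted, this step lies inside that span. Given a further step of the class, the class's rule gives that step's reaction energy at B3LYP-D3(BJ)/def2-TZVP as the one at B3LYP-D3(BJ)/def2-SVP plus 2.9 kcal/mol, give or take 1.0 kcal/mol, that span's farthest reach from its median; such a margin covers the move from one level to the other and says nothing of the error left at the second. Applied to this step, the rule turns -38.2 kcal/mol into -35.3 kcal/mol (plus 2.9 kcal/mol), against -35.5 kcal/mol at B3LYP-D3(BJ)/def2-TZVP; the difference, 0.2 kcal/mol, is inside the margin. This step's reaction energy is better taken from ωB97M-V/def2-TZVP, which on the same geometries gives -46.1 kcal/mol.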